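The reaction as drawn, `O=C[C@@H]1C[C@@H:9]1[OH:1]>>[H][H].O=C[C@@H]1C[C:9]1=[O:1]`, has its reacting atoms at one corner of a cyclopropane ring: C9 carries a hydroxyl group, O1-H1, and a single hydrogen, H9. In this step, as in every member of its class, a hydrogen-hydrogen bond forms, a carbon-hydrogen bond breaks, a hydrogen-oxygen bond breaks and a carbon-oxygen single bond becomes a double bond; the members are steps that start from one molecule, all from two public data sets and recomputed here. In the steps of one class the same bonds change and the same ones share an atom; the members have at most 9 non-hydrogen atoms. The reactant `O=C[C@@H]1C[C@@H:9]1[OH:1]` is a cyclopropanol that also carries a formyl group. Its three-membered carbon ring consists of C9, a methylene carbon and a methine carbon, and the formyl group stands on the methine carbon. C9 is bonded directly to both of the other ring carbons, and the formyl group therefore stands one bond away from the reacting carbon. The four substituents of C9 are these two ring carbons, O1 and H9, and C9 is a stereocentre as drawn. O1 is bonded to C9 and H1 alone. In this step C9-H9 breaks and O1-H1 breaks, and the new H1-H9 bond joins the two hydrogens that these bonds give up. At the saddle point the reacting atoms form a ring of four atoms, running C9, O1, H1, H9. One product is molecular hydrogen, `[H][H]`. The other is `O=C[C@@H]1C[C:9]1=[O:1]`, a cyclopropanone in which O1-C9 has become a double bond, and C9 now bears the ketone oxygen O1 and its two ring carbons.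

Counted from the minimum at the reactant end of the path: electronic energies, gas phase, geometries from B3LYP-D3(BJ)/def2-SVP throughout. 96.6 kcal/mol at B3LYP-D3(BJ)/def2-SVP, 99.2 kcal/mol at ωB97M-V/def2-TZVP: this step's barrier moves by +2.6 kcal/mol between the two. That move has a median of +2.6 kcal/mol in its class (106 steps computed alike) and runs from +1.9 kcal/mol to +5.4 kcal/mol in eight of ten: this step lies inside that span. Here the allowance outweighs the class's median move, +2.6 kcal/mol; take the barrier at B3LYP-D3(BJ)/def2-SVP of a next step computed alike and add the median of its class; the barrier at ωB97M-V/def2-TZVP should lie within 2.8 kcal/mol of that: it held in eight of ten or more of these steps. Left as it stands, this step's 96.6 kcal/mol at B3LYP-D3(BJ)/def2-SVP lies 2.6 kcal/mol from its barrier at ωB97M-V/def2-TZVP; the class's median added gives a sum of 99.2 kcal/mol, 0.0 kcal/mol away: within the allowance. This step belongs to the 106 steps counted.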